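The structures as drawn show what sits on the reacting atoms. In the azide `C=C[N:2]=[N+:5]=[N-:7]` the chain of three nitrogen atoms runs from N2 through N5 to N7; N2 carries a vinyl group, N5 a formal positive charge and N7 a formal negative charge. In the alkyne `COC(=O)[C:4]#[C:6]C(F)(F)F` the triple bond joins C4 and C6; C4 bears the methyl ester group and C6 the trifluoromethyl group. The product `C=C[n:2]1[n:5][n:7][c:6](C(F)(F)F)[c:4]1C(=O)OC` is a five-membered ring made of the three nitrogen atoms and the two former alkyne carbons. Reading from one side to the other, N2-C4 forms and N7-C6 forms, so the vinyl-bearing nitrogen ends up next to the ester-bearing carbon, and the terminal nitrogen next to the carbon with the trifluoromethyl group. The charges drawn on N5 and N7 are gone in the product, and both substituents of the alkyne stay where they were.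

The saddle point of this step and the minima on both sides were optimised at one level only; every other level enters as a single-point energy on those structures. Two questions are open. By how much does the barrier differ when the energy is taken at another level? And how high is it at each level?

An energy needs its convention: the level is B3LYP-D3(BJ)/def2-SVP in the gas phase and the energies are given in electronic energy, unless something else is named; a barrier is counted from the separated molecules.

The shifts come before the barriers themselves. One level differs from the geometry's own only by leaving out the dispersion term, and here at B3LYP-D3(BJ)/def2-SVP, in electronic energy, the D3(BJ) dispersion term lowers the barrier, counted from the separated molecules, by 6.3 kcal/mol. Next comes the other functional with the same basis set: set against B3LYP-D3(BJ)/def2-SVP, ωB97X-D/def2-SVP//B3LYP-D3(BJ)/def2-SVP raises the barrier, counted from the separated molecules, by 3.9 kcal/mol, both in electronic energy in the gas phase. With the other basis set in its place, set against B3LYP-D3(BJ)/def2-SVP, ωB97X-D/def2-TZVP//B3LYP-D3(BJ)/def2-SVP raises the barrier, counted from the separated molecules, by 8.9 kcal/mol, both in electronic energy in the gas phase.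

What does the ring closure give back? At the geometry's own level the calculation finds a reaction energy of -79.7 kcal/mol in electronic energy between the separate, relaxed molecules of the two sides at B3LYP-D3(BJ)/def2-SVP in the gas phase. The single point that omits the dispersion term yields a reaction energy of -72.5 kcal/mol in electronic energy between the separate, relaxed molecules of the two sides at B3LYP/def2-SVP//B3LYP-D3(BJ)/def2-SVP in the gas phase. For the second functional the result is a reaction energy of -86.0 kcal/mol in electronic energy between the separate, relaxed molecules of the two sides at ωB97X-D/def2-SVP//B3LYP-D3(BJ)/def2-SVP in the gas phase. The last level in the series has a reaction energy of -76.6 kcal/mol in electronic energy between the separate, relaxed molecules of the two sides at ωB97X-D/def2-TZVP//B3LYP-D3(BJ)/def2-SVP in the gas phase.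

There remain the heights of the barrier, taken in the same order of levels: keeping the structures of the saddle point and of the minima on both sides as B3LYP-D3(BJ)/def2-SVP gave them, the barrier in electronic energy above the separated molecules in the gas phase is 9.3 kcal/mol at B3LYP-D3(BJ)/def2-SVP, 15.6 kcal/mol at B3LYP/def2-SVP, 13.2 kcal/mol at ωB97X-D/def2-SVP and 18.2 kcal/mol at ωB97X-D/def2-TZVP.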